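When someone quotes "the barrier" for this boron shift, which number do they mean?

Let us start with the drawing, `C[B:7](C)[C@H:4]1[CH:6]=[CH:3][CH:5]=[C:1]1c1ccc(Br)cc1>>C[B:7](C)[C@@H:6]1[CH:4]=[C:1](c2ccc(Br)cc2)[CH:5]=[CH:3]1`. The ring has five carbon atoms. On the left, C4 carries the boron atom with its two methyl groups, and it also carries one hydrogen. C1, its neighbour on one side, carries the bromophenyl group, and C6, its neighbour on the other side, carries one hydrogen. On the right, the boron atom sits on C6, and C1 still holds the bromophenyl group.

Now read across the arrow. B7-C6 forms and B7-C4 breaks. C4-C1 rises to a double bond, and so does C3-C5. C6-C3 drops to a single bond, and so does C5-C1.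

The step drawn here, read from left to right, is a [1,5]-sigmatropic shift of a boryl group around a cyclopentadiene ring.

Between the two ends lies a saddle point, and there are several questions to ask about it. How high is it? Does that height depend on the method used for the energy, with the structures left as they are? Does it move when a continuum medium surrounds the molecule? And where does the step end, relative to its start?

Any height needs a convention: unless something else is named, an energy here is an electronic energy at ωB97M-V/def2-TZVP on geometries from B3LYP-D3(BJ)/def2-SVP in the gas phase, and a barrier is counted from the reactant at its lowest located minimum. With that convention in place, the step has a barrier of 3.8 kcal/mol in electronic energy above the reactant at its lowest located minimum at ωB97M-V/def2-TZVP//B3LYP-D3(BJ)/def2-SVP in the gas phase.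

Now keep every structure and exchange only the method behind the energy. On the geometries optimised at B3LYP-D3(BJ)/def2-SVP, the saddle point's and those of the minima on both sides, the barrier in electronic energy above the reactant at its lowest located minimum in the gas phase comes to 4.8 kcal/mol at B3LYP-D3(BJ)/def2-SVP, 4.8 kcal/mol at B3LYP-D3(BJ)/6-31G(d), 1.9 kcal/mol at PBE0-D3(BJ)/def2-SVP, 4.7 kcal/mol at ωB97X-D/def2-TZVP and 3.8 kcal/mol at ωB97M-V/def2-TZVP. Each figure belongs to the same saddle point.

The level that produced the geometries now serves as the yardstick, and we can take the entries one at a time. For the entry with the other basis set, set against B3LYP-D3(BJ)/def2-SVP, B3LYP-D3(BJ)/6-31G(d)//B3LYP-D3(BJ)/def2-SVP moves the barrier, counted from the reactant at its lowest located minimum, by 0.0 kcal/mol, which counts as about the same, both in electronic energy in the gas phase. Next, set against B3LYP-D3(BJ)/def2-SVP, PBE0-D3(BJ)/def2-SVP//B3LYP-D3(BJ)/def2-SVP lowers the barrier, counted from the reactant at its lowest located minimum, by 2.9 kcal/mol, both in electronic energy in the gas phase. For the third entry, set against B3LYP-D3(BJ)/def2-SVP, ωB97X-D/def2-TZVP//B3LYP-D3(BJ)/def2-SVP moves the barrier, counted from the reactant at its lowest located minimum, by 0.1 kcal/mol, which counts as about the same, both in electronic energy in the gas phase.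

The medium comes last, and the comparison now stays at one level. Two continuum models of one solvent come up. Going from the gas phase to a conductor-like polarizable continuum model of acetonitrile at B3LYP-D3(BJ)/def2-SVP, in electronic energy, moves the barrier, counted from the reactant at its lowest located minimum, by 0.2 kcal/mol, which counts as about the same. For the second model, going from the gas phase to the SMD (solvation model based on density) continuum model of acetonitrile at B3LYP-D3(BJ)/def2-SVP, in electronic energy, moves the barrier, counted from the reactant at its lowest located minimum, by 0.3 kcal/mol, which counts as about the same. The other solvent also comes in two models. Going from the gas phase to a conductor-like polarizable continuum model of toluene at B3LYP-D3(BJ)/def2-SVP, in electronic energy, moves the barrier, counted from the reactant at its lowest located minimum, by 0.1 kcal/mol, which counts as about the same. For its second model, going from the gas phase to the SMD (solvation model based on density) continuum model of toluene at B3LYP-D3(BJ)/def2-SVP, in electronic energy, moves the barrier, counted from the reactant at its lowest located minimum, by 0.0 kcal/mol, which counts as about the same.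

That leaves the end of the path, the ring with boron on C6. The step has a reaction energy of 1.5 kcal/mol in electronic energy between the minima at the two ends of the path at ωB97M-V/def2-TZVP//B3LYP-D3(BJ)/def2-SVP in the gas phase. The same path carries a reaction energy of 2.4 kcal/mol in electronic energy between the minima at the two ends of the path at B3LYP-D3(BJ)/def2-SVP in the gas phase.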